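Shown `[N+](=O)([O-])c1cc[c:3](NC(N2[C@@H](CCC2)c2onc(n2)-c2ccccc2)=O)[cH:8][cH:2]1.[CH3:5]>>c1cc(-c2nc(on2)[C@@H]2CCCN2C(N[C:3]2[C@@H:8]([CH:2]=C(C=C2)[N+](=O)[O-])[CH3:5])=O)ccc1`, the forecaster reasoned that C8 stood ortho to the urea nitrogen on C3 and meta to the nitro group. The drawing shows an addition of a small carbon radical to a carbon of a six-membered aromatic ring. The forecaster reasoned from addition to plain benzene, and it judged that the new sigma bond would largely repay what the ring gave up. The substituents here should lower that electronic barrier a little. Spin should develop directly on C3, where the lone pair of the urea nitrogen could share it in a three-electron stabilisation. The carbonyl group was thought to temper this donation. The nitro group was thought to offer little direct delocalisation from its nodal position. The forecaster argued that this group would nevertheless leave the ring electron-poor, and that a slightly nucleophilic methyl radical would benefit through polar effects at the transition state. The forecaster judged that the ortho urea would add only slight hindrance because the methyl radical was small and C8 carried only hydrogen. On top of the electronic barrier, bringing two separate species together at the standard state should add a cost in translational and rotational entropy. The forecaster reasoned that an exothermic step with such a barrier should have an early transition state, and it expected the forming C8-C5 bond to remain long there.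

Two questions lie beyond the structures alone: how high the barrier stands, and how long C8-C5 is at the transition state. Both energies and geometries were obtained with a neural network potential, OrbMol v2. Gas-phase free energy (low modes after Grimme, 298 K, 1 atm) is meant, counted from the separated molecules. The energy balance of the step is a reaction energy that comes to -4.1 kcal/mol between the isolated, relaxed molecules of the two sides. The climb to the transition state is a barrier that comes to 18.2 kcal/mol. The blind forecast of 16.0 kcal/mol for the barrier was 2.2 kcal/mol too low. The path started from a single initial conformer.

Geometry comes next, beginning in the ring. On the urea side of the reacting carbon, the computation returns C3-C8 of length 1.40 Å at the reactant end of the path, C3-C8 at 1.42 Å in the transition structure and C3-C8 at 1.51 Å at the end of the path. On the opposite side stand C8-C2 at 1.38 Å at the start of the path, C8-C2 at 1.41 Å in the transition structure and C8-C2 at 1.50 Å at the product end of the path. The new bond shows C8-C5 of length 1.55 Å at the path's end and C8-C5 at 2.19 Å at the saddle. The guess of 2.30 Å for C8-C5 was 0.11 Å too long. The potential was fitted to ωB97M-V in def2-TZVPD. A shift fitted to DFT on related steps raised the energy of the separated reactants by four tenths of a kcal/mol.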